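A: The bonds come to begin with. In `C/[C:2](O)=[C:9](/C)[CH2:1][CH:6]=O` C1-C2 forms and C9-C6 forms, while C1-C6 breaks. The result is `C[C@@:2]1(O)[C@@:9](C)([CH:6]=O)[CH2:1]1`.

B: Then the aldehyde carbon C6 leaves the methylene carbon C1 and ends up on C9. What becomes of C2-C9?

A: As drawn, C2-C9 drops to a single bond. C1, C2 and C9 make up the three-membered ring of the product, with the hydroxyl group on C2 and the aldehyde group on C9.

B: And the shape at the saddle point?

A: There the reacting atoms C1, C2, C9 and C6 form a ring of four atoms.

B: Before any energy I want the convention. At which level were the saddle point and its two minima optimised, and from where do you count?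

A: For everything that comes now, the level is B3LYP-D3(BJ)/def2-SVP in the gas phase and the energies are given in electronic energy, unless something else is named; a barrier is counted from the minimum at the reactant end of the path. Every other level is a single point on those structures.

B: Then my questions. How high is the barrier, and what does it owe to the dispersion term? What does going to each of the other levels do to it?

A: Take the dispersion term at the start: at B3LYP-D3(BJ)/def2-SVP, in electronic energy, the D3(BJ) dispersion term moves the barrier, counted from the minimum at the reactant end of the path, by 0.4 kcal/mol, which counts as about the same.

B: What do the two remaining levels do?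

A: For the one, set against B3LYP-D3(BJ)/def2-SVP, M06-2X/def2-TZVP//B3LYP-D3(BJ)/def2-SVP moves the barrier, counted from the minimum at the reactant end of the path, by 0.8 kcal/mol, which counts as about the same, both in electronic energy in the gas phase.

B: And the other?

A: Here set against B3LYP-D3(BJ)/def2-SVP, ωB97M-V/def2-TZVP//B3LYP-D3(BJ)/def2-SVP moves the barrier, counted from the minimum at the reactant end of the path, by 0.0 kcal/mol, which counts as about the same, both in electronic energy in the gas phase.

B: Those are the shifts. What about the barriers themselves, in the same order of levels?

A: With the saddle point and the minima on both sides kept as optimised at B3LYP-D3(BJ)/def2-SVP, the barrier in electronic energy above the minimum at the reactant end of the path in the gas phase comes to 65.8 kcal/mol at B3LYP-D3(BJ)/def2-SVP, 66.2 kcal/mol at B3LYP/def2-SVP, 65.1 kcal/mol at M06-2X/def2-TZVP and 65.8 kcal/mol at ωB97M-V/def2-TZVP.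

B: And the energy of the product side against the reactant side, level by level?

A: The geometry's own level yields an 8.2 kcal/mol reaction energy in electronic energy between the minima at the two ends of the path at B3LYP-D3(BJ)/def2-SVP in the gas phase. With the dispersion term left out, the calculation has an 8.4 kcal/mol reaction energy in electronic energy between the minima at the two ends of the path at B3LYP/def2-SVP//B3LYP-D3(BJ)/def2-SVP in the gas phase.

B: And the remaining two?

A: One single point comes out as a 5.8 kcal/mol reaction energy in electronic energy between the minima at the two ends of the path at M06-2X/def2-TZVP//B3LYP-D3(BJ)/def2-SVP in the gas phase. The other returns a 6.8 kcal/mol reaction energy in electronic energy between the minima at the two ends of the path at ωB97M-V/def2-TZVP//B3LYP-D3(BJ)/def2-SVP in the gas phase.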